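Student: When someone quotes the barrier of this cycloaddition, which number do they mean?

Start with the drawn structures. The diene `FC(F)(F)/[CH:6]=[CH:9]/[CH:3]=[CH2:5]` is a chain of four carbons, C6, C9, C3 and C5. C6 bears the trifluoromethyl group, and C5 is a plain methylene end. The partner `COC(=O)[CH:8]=[CH2:7]` has the alkene C7 and C8, with the methyl ester group on C8. In the step the new bonds C5-C8 and C6-C7 close a ring, giving `COC(=O)[C@@H:8]1[CH2:5][CH:3]=[CH:9][C@@H:6](C(F)(F)F)[CH2:7]1`. C3-C9 rises to a double bond. C5-C3 drops to a single bond, C9-C6 drops to a single bond, and C8-C7 drops to a single bond. At the saddle point the reacting atoms form a ring of six atoms, and the path considered is the exo one, with the ester carbonyl group s-cis to the reacting C8-C7 double bond.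

What would one expect from the structures alone? The forecaster reasoned that the trifluoromethyl group pulls electron density out of the diene, and that the ester does the same to the alkene. It reasoned that the frontier-orbital gap should therefore be wider than for an alkyl-substituted diene, so the barrier should be higher than for a plain diene with the same partner. For the reaction energy, the forecaster argued that trading two pi bonds for two sigma bonds in an unstrained ring should release much energy, and that the two substituents should change this little.

Now to the energies, and a convention comes before them: what follows is electronic energy at ωB97M-V/def2-TZVP on geometries from B3LYP-D3(BJ)/def2-SVP in the gas phase wherever nothing else is named, with each barrier counted from the separated molecules. With that convention the saddle point stands at a barrier of 17.2 kcal/mol in electronic energy above the separated molecules at ωB97M-V/def2-TZVP//B3LYP-D3(BJ)/def2-SVP in the gas phase. The blind forecast of 18.0 kcal/mol for the barrier in electronic energy above the separated molecules at ωB97M-V/def2-TZVP//B3LYP-D3(BJ)/def2-SVP in the gas phase came out 0.8 kcal/mol too high, which counts as a hit. The product side closes with a reaction energy in electronic energy between the separate, relaxed molecules of the two sides at ωB97M-V/def2-TZVP//B3LYP-D3(BJ)/def2-SVP in the gas phase that comes to -48.9 kcal/mol. On this second quantity, the blind forecast of -37.0 kcal/mol for the reaction energy in electronic energy between the separate, relaxed molecules of the two sides at ωB97M-V/def2-TZVP//B3LYP-D3(BJ)/def2-SVP in the gas phase came out 11.9 kcal/mol too high.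

The starting point of the count is one thing that can be changed. The two partners can form a complex on the way to the saddle point, and the same saddle point then shows a barrier of 19.8 kcal/mol in electronic energy above the complex of the two partners at ωB97M-V/def2-TZVP//B3LYP-D3(BJ)/def2-SVP in the gas phase.

The other thing is the level of theory on unchanged geometries: with the saddle point and the minima on both sides kept as optimised at B3LYP-D3(BJ)/def2-SVP, the barrier in electronic energy above the separated molecules in the gas phase comes to 10.1 kcal/mol at B3LYP-D3(BJ)/def2-SVP, 14.5 kcal/mol at M06-2X/6-311+G(d,p), 17.0 kcal/mol at ωB97X-D/6-311+G(d,p), 14.2 kcal/mol at ωB97X-D/def2-SVP and 17.2 kcal/mol at ωB97M-V/def2-TZVP.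

The medium comes at the end. For the polar solvent model, going from the gas phase to a conductor-like polarizable continuum model of acetonitrile at B3LYP-D3(BJ)/def2-SVP, in electronic energy, raises the barrier, counted from the separated molecules, by 1.1 kcal/mol. For its toluene counterpart, going from the gas phase to a conductor-like polarizable continuum model of toluene at B3LYP-D3(BJ)/def2-SVP, in electronic energy, moves the barrier, counted from the separated molecules, by 0.6 kcal/mol, which counts as about the same.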